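Let us begin with what the forecaster could see, and what it could not. It had the structures, the bonds that change, the level, the medium and the questions, and it had no number from the calculation. You get the same view: `c1n2c([c:1]([Cl:2])nc(Br)c2)nc1C(=O)c1cc(c(c(c1)OC)OC)OC.c1ccc[c:6](c1)[O-:3]>>c1(cn2c([c:1](n1)[O:3][c:6]1ccccc1)nc(C(=O)c1cc(OC)c(OC)c(OC)c1)c2)Br.[Cl-:2]`. Read it forward. C1 of the substrate carries Cl2, and O3 of the phenoxide carries the negative charge. C1-O3 is the new bond, C1-Cl2 breaks, and chloride leaves. The change drawn is an attack by an anionic nucleophile on an aromatic carbon that bears a halogen.

What did the forecaster make of this? The forecaster reasoned that C1 was strongly activated. It reasoned that negative charge pushed into the ring could spread onto the ring nitrogens. The forecaster judged the phenoxide to be a delocalised and rather soft oxygen nucleophile. Chloride was thought to be a fairly good leaving group. The forecaster expected the new carbon-oxygen bond to be largely made at the top of the barrier. It expected the carbon-chlorine bond to be stretched only moderately there. The barrier should include the loss of the attraction between the two partners and the disruption of the ring. The forecaster reasoned that the strong activation of the ring would offset that cost. The forecaster concluded with one figure for the barrier and one length for each of the two bonds.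

OrbMol v2 (a neural network potential) gave energies and coordinates. Values are gas-phase electronic energy, counted from the two partners' complex, if nothing else is said.

How high is the climb? The computation finds a barrier of 4.6 kcal/mol. The blind forecast of 11.0 kcal/mol for the barrier lay 6.4 kcal/mol too high. For the step as a whole, you then have a -27.6 kcal/mol reaction energy, from the first minimum to the last, where the products remain together as one complex. The barrier belongs to one initial conformer.

Now turn to the bonds. Before you judge them, a word on terms: Wiberg bond orders and charges stem from GFN2-xTB. What about the new bond? In the product you find C1-O3 at 1.35 Å at the path's end, and the saddle point shows C1-O3 measuring 1.90 Å at the saddle. The forecast of 1.88 Å for C1-O3 came out 0.02 Å too short.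

What do the bond orders say about that same picture? The saddle point has a C1-O3 bond order of 0.39, a C1-Cl2 bond order of 0.95 and a C6-O3 bond order of 1.21. And the charge on the two partners? The substrate has taken up charge at the transition state, and the phenoxide has given up charge at the saddle point.

Now the bond that breaks. In the reactant you find a C1-Cl2 length of 1.72 Å at the start of the path, and the saddle point shows a C1-Cl2 distance of 1.75 Å in the transition state. The forecast of 2.00 Å for C1-Cl2 proved 0.25 Å too long. The potential mimics ωB97M-V/def2-TZVPD. The energy of the saddle point was lowered by three tenths of a kcal/mol, a shift fitted to DFT on similar steps.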